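`[Cl:1][C:3][Cl:6].COc1ccccc1C(C)(C)[C:8]#[CH:4]`

Reading the drawing, reacting atoms only: C3 bears two chlorines, Cl1 and Cl6; C4 bears one hydrogen; C8 has no hydrogen and bears a carbon that holds two methyl groups and an aryl ring. The reaction as drawn: `[Cl:1][C:3][Cl:6].COc1ccccc1C(C)(C)[C:8]#[CH:4]>>COc1ccccc1C(C)(C)[C:8]1=[CH:4][C@:3]1([Cl:1])[Cl:6]`. As drawn, from left to right, this step is an addition of a singlet carbene to an alkyne (a cyclopropene forms).

On the left stand two separate molecules. One is the carbene `[Cl:1][C:3][Cl:6]`, whose lone carbon is C3. The other is the alkyne `[CH:4]#[C:8]C(C)(C)c1ccccc1OC`, where C4 is the terminal carbon and C8 the internal one. Its aryl ring is a benzene ring with a methoxy group on the ring carbon next to the one that holds the side chain, which makes the two ring substituents ortho to each other. On the right stands one molecule, the cyclopropene `COc1ccccc1C(C)(C)[C:8]1=[CH:4][C:3]1([Cl:1])[Cl:6]`. Its small ring has three members, all of them carbon. New on the product side are two bonds: C3-C4 forms and C3-C8 forms, and both start from the carbene carbon. The drawing shows no pair of atoms losing its connection altogether. What is gone is one of the three drawn links between the alkyne carbons: C4-C8 is triple on the left and double on the right. Note the neighbour count as well: C3 has two neighbours on the left and four on the right, while C4 and C8 each have two on the left and three on the right.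

Electronic energies in the gas phase are used throughout; only the level of the energy changes: the geometries are those of B3LYP-D3(BJ)/def2-SVP; each reaction energy is taken between the separate, relaxed molecules of the two sides. For this step the calculation gives a reaction energy of -77.0 kcal/mol at B3LYP-D3(BJ)/def2-SVP and of -67.3 kcal/mol at B3LYP-D3(BJ)/def2-TZVP; the shift is +9.7 kcal/mol. Over 239 counted steps of this class, the shift has a median of +8.1 kcal/mol, eight of ten from +6.8 kcal/mol to +9.2 kcal/mol; this step is among those counted and lies over that span. On a further step of the class, its reaction energy at B3LYP-D3(BJ)/def2-SVP plus 8.1 kcal/mol stands for the one at B3LYP-D3(BJ)/def2-TZVP, allowing 1.3 kcal/mol, that span's farthest reach from its median; what the margin covers is the shift's spread among the counted steps, not the error of either level. On this step: -77.0 kcal/mol plus 8.1 kcal/mol gives -68.9 kcal/mol, against -67.3 kcal/mol at B3LYP-D3(BJ)/def2-TZVP; 1.6 kcal/mol apart, outside the margin.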